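The bonds to be broken in `C[N:4]1[C:1](=O)[CH2:7][C@@:9]1(C)c1cccc(C#N)c1>>C[N:4]=[C:1]=O.C[C:9](c1cccc(C#N)c1)=[CH2:7]` are C7-C1 and C9-N4. The step drawn here, read from left to right, is a [2+2] cycloreversion of a beta-lactam to an alkene and an isocyanate. The reactant holds a four-membered ring of N4, C1, C7 and C9. N4 carries a methyl group, C1 is the carbonyl carbon, C7 is a methylene group, and C9 carries a methyl group and a benzene ring with a cyano group. On the product side, C7-C9 rises to a double bond, N4-C1 rises to a double bond, and the ring has become two separate molecules. One breaking bond joins two carbon atoms, and the other joins carbon to nitrogen. Do the two stretch to the same extent on the way to the transition state?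

The reactant has C7-C1 at 1.54 Å at the reactant end of the path and C9-N4 at 1.48 Å. The optimised transition state has lengths of 1.66 Å for C7-C1 and 2.56 Å for C9-N4 at the transition state. For the progress of each bond, by bond order is meant the Wiberg bond order in the IAO basis, by charge the IAO charge, at B3LYP-D3(BJ)/def2-SVP. The two breaking bonds appear there as C7-C1 with a bond order of 0.71 at the transition state and C9-N4 with a bond order of 0.15. At the transition state, C7-C1 is less advanced than C9-N4: C7-C1 stands at 23% of its change in bond order at the transition state, while C9-N4 stands at 84% of its change in bond order. What of the two bonds that gain order? The same structure has C7-C9 with a bond order of 1.18 and N4-C1 with a bond order of 1.47. Where does this point lie between reactant and products? On average the two breaking bonds stand at 54% of their change in bond order, and the saddle point is central. Does charge collect on N4 as it parts from C9? The calculation places -0.20 e on N4 at the reactant end of the path, and then -0.41 e on N4 at the transition state.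

How high is the climb to this structure? For the energies, the level is ωB97M-V/def2-TZVP//B3LYP-D3(BJ)/def2-SVP in the gas phase, the energies are given in electronic energy and a barrier is counted from the minimum at the reactant end of the path, unless something else is named. The calculation puts the step at a 52.4 kcal/mol barrier above the minimum at the reactant end of the path, in electronic energy at ωB97M-V/def2-TZVP//B3LYP-D3(BJ)/def2-SVP in the gas phase. Where does the step end? Next comes a reaction energy that comes to 13.0 kcal/mol between the minima at the two ends of the path, in electronic energy at ωB97M-V/def2-TZVP//B3LYP-D3(BJ)/def2-SVP in the gas phase.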